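Two dienes are set against one dienophile in this case. The dienophile `CO/[CH:2]=[CH:9]/C=O` carries a methoxy group on C2 and a formyl group on C9. Each of its two reacting carbons thus bears a substituent. The diene `FC(F)(F)[C:6]([CH:5]=[CH2:3])=[CH2:7]` carries a trifluoromethyl group on C6, and in the diene `C[C:6]([CH:5]=[CH2:3])=[CH2:7]` a methyl group stands at that position. C6 is the end of neither forming bond: it is bonded to C7, one diene terminus, and reaches C3, the other terminus, through C5. The varied group therefore sits on a carbon next to a reacting atom.

The trifluoromethyl member is drawn as `FC(F)(F)[C:6]([CH:5]=[CH2:3])=[CH2:7].CO/[CH:2]=[CH:9]/C=O>>CO[C@H:2]1[CH2:3][CH:5]=[C:6](C(F)(F)F)[CH2:7][C@@H:9]1C=O`. Two new bonds form, C3-C2 and C7-C9, and a ring of six atoms closes. C5-C6 rises to a double bond, while C3-C5, C6-C7 and C2-C9 drop to single bonds. In the product `CO[C@H:2]1[CH2:3][CH:5]=[C:6](C(F)(F)F)[CH2:7][C@@H:9]1C=O` the methoxy and formyl groups stand on neighbouring ring carbons, and the trifluoromethyl group stays on C6, now a carbon of the ring double bond.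

The forecaster reasoned that the methoxy group and the aldehyde would leave C9 electron rich and C2 electrophilic. It reasoned that the methyl diene would be polarity-mismatched with C7 bonding to C9, and that its donor group would bring little. The forecaster thought that the trifluoromethyl group would make the diene an acceptor, and that C7 would then be matched to C9. The forecaster expected the lower barrier for the trifluoromethyl diene and put a figure on the gap.

Unless the sentence names something else, read every energy as electronic energy at ωB97M-V/def2-TZVP on geometries from B3LYP-D3(BJ)/def2-SVP in the gas phase and every barrier as measured from the separated molecules. Each member's transition state is the exo one; the endo paths are not compared here. The blind forecast that the trifluoromethyl member would have the lower barrier holds: the barrier in electronic energy above the separated molecules at ωB97M-V/def2-TZVP//B3LYP-D3(BJ)/def2-SVP in the gas phase for the trifluoromethyl member, 22.6 kcal/mol, is lower than that for the methyl member, 25.7 kcal/mol. On the size of the difference, the blind forecast of 2.0 kcal/mol for the gap by which the trifluoromethyl member would lie below the other, both barriers taken in electronic energy above the separated molecules at ωB97M-V/def2-TZVP//B3LYP-D3(BJ)/def2-SVP in the gas phase, came out 1.1 kcal/mol too small, which counts as a hit. In the calculation, the barrier in electronic energy above the separated molecules at ωB97M-V/def2-TZVP//B3LYP-D3(BJ)/def2-SVP in the gas phase of the trifluoromethyl member lies 3.1 kcal/mol below that of the methyl member.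

The group stands on C6, beside C7. The bond to take up now is C7-C9. By bond order is meant the Wiberg bond order in the IAO basis, at B3LYP-D3(BJ)/def2-SVP. For C7-C9, the share of its change in bond order that C7-C9 has made at the transition state of the trifluoromethyl member, 36%, is larger than that at the transition state of the methyl member, 30%. At the other forming bond, the share of its change in bond order that C3-C2 has made at the transition state of the trifluoromethyl member, 43%, is smaller than that at the transition state of the methyl member, 50%. Within the methyl member, C3-C2 is further along than C7-C9 at the transition state of the methyl member. Over the pair of forming bonds, the mean share of their change in bond order that the two forming bonds have made at the transition state of the methyl member, 40%, and that at the transition state of the trifluoromethyl member, 39%, are about the same. As to how evenly the bonds change, the synchronicity at the transition state of the methyl member, 0.75, is smaller than that at the transition state of the trifluoromethyl member, 0.92. Placed on the path, the transition state of the methyl member is central, whereas the transition state of the trifluoromethyl member is early. Where the step ends, the reaction energy in electronic energy between the separate, relaxed molecules of the two sides at ωB97M-V/def2-TZVP//B3LYP-D3(BJ)/def2-SVP in the gas phase for the trifluoromethyl member, -41.5 kcal/mol, is lower than that for the methyl member, -38.3 kcal/mol. Taken at the level of the geometries, the barrier in electronic energy above the separated molecules at B3LYP-D3(BJ)/def2-SVP in the gas phase for the methyl member, 18.8 kcal/mol, is higher than that for the trifluoromethyl member, 14.8 kcal/mol.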